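`C[c:2]1[cH:5][cH:9]c(=O)o[cH:1]1.c1ccc([C:8]#[CH:6])nc1>>C[C:2]1=[CH:5][C@H:9]2C(=O)O[C@@H:1]1[C:8](c1ccccn1)=[CH:6]2`

`C[c:2]1[cH:5][cH:9]c(=O)o[cH:1]1.CC(C)(C)[C:8]#[CH:6]>>CC(C)(C)[C:8]1=[CH:6][C@@H:9]2C(=O)O[C@H:1]1[C:2](C)=[CH:5]2`

The two reactions shown share their class: either one, taken from left to right as drawn, is a Diels-Alder reaction of a 2-pyrone with an alkyne.

One swap separates the two structures: the 2-pyridyl member carries a 2-pyridyl group on C8, and the tert-butyl member carries a tert-butyl group on that same atom.

Left-hand side, each case: two separate molecules. One is the methyl-bearing pyrone `C[c:2]1[cH:5][cH:9]c(=O)o[cH:1]1`, and the other is a terminal alkyne, `[CH:6]#[C:8]c1ccccn1` for the 2-pyridyl member and `[CH:6]#[C:8]C(C)(C)C` for the tert-butyl member. Atoms to keep straight: C8 and C6 are the alkyne carbons, with a hydrogen on C6. In the pyrone, the methyl is on C2, C1 is bonded to the ring oxygen, and C9 is bonded to the carbonyl carbon.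

Right-hand side, each case: one bridged bicyclic lactone, `CC1=C[C@@H]2C=C(c3ccccn3)[C@H]1OC2=O` for the 2-pyridyl member and `CC1=C[C@@H]2C=C(C(C)(C)C)[C@H]1OC2=O` for the tert-butyl member.

Same bond changes in both reactions. Two bonds form: C9-C6 and C1-C8. As drawn, no bond breaks. C6-C8 drops from a triple to a double bond. C9-C5 drops to a single bond, and so does C2-C1. C5-C2 rises to a double bond.

The changed group sits directly on an atom whose bonds change. On the left it is on the alkyne carbon C8. On the right it is on C8 as well, and C8 now has the new bond to C1 and a double bond to C6. In the 2-pyridyl group, the ring carbon bonded to C8 is next to the ring nitrogen. In the tert-butyl group, the carbon bonded to C8 carries three methyls.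

One definition serves both members: right-hand side less left-hand side, taken between the separate, relaxed molecules of the two sides; what is compared throughout is the electronic reaction energy at B3LYP-D3(BJ)/def2-SVP; lower means further towards the negative; at 1.0 kcal/mol or less apart, two reaction energies are too close to call; structures are not part of the comparison: reactants and products are the gas-phase ones in both media.

The reaction energies in the gas phase are -43.6 kcal/mol (the 2-pyridyl member) and -39.0 kcal/mol (the tert-butyl member); the 2-pyridyl member's reaction energy is the lower of the two, by 4.6 kcal/mol.

Taken in a conductor-like polarizable continuum model of acetonitrile, the reaction energy is -40.3 kcal/mol in the 2-pyridyl member's case and -37.1 kcal/mol in the tert-butyl member's; the difference comes to 3.2 kcal/mol, and the lower value belongs to the 2-pyridyl member.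

Run the tert-butyl member's reaction forwards and the 2-pyridyl member's backwards, on paper: the energy of that exchange is the tert-butyl member's reaction energy less the 2-pyridyl member's.

The step from the gas phase to the conductor-like model of acetonitrile changes the reaction energy of the 2-pyridyl member by +3.3 kcal/mol and that of the tert-butyl member by +1.9 kcal/mol; the difference was +4.6 kcal/mol and becomes +3.2 kcal/mol: a change of 1.4 kcal/mol.

For this class the count runs over 533 pairs, which draw on 315 reactions: the median sizes are 2.0 kcal/mol for the shift of a reaction energy and 0.5 kcal/mol for the change of a difference; in eight pairs out of ten the change stays at 0.9 kcal/mol or less; of 414 pairs with a lower member in the gas phase, that member is still the lower in the conductor-like model of acetonitrile in 383, the other one in none, and the call is too close in 31; this pair was itself counted.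

Looking ahead to the next pair of this class, the difference in the gas phase serves as the estimate in the conductor-like model of acetonitrile, to within 0.9 kcal/mol eight times out of ten; the ranking is kept in 383 of 414 ranked pairs; single reaction energies are shifted at least twice as much, 2.0 kcal/mol against 0.5 kcal/mol in the median; the 0.9 kcal/mol reflects how the differences scatter, not how accurate the continuum model is.

The rule, applied to this pair, misses by 1.4 kcal/mol, outside the 0.9 kcal/mol allowed; the 2-pyridyl member stays the lower member, in the gas phase and in the conductor-like model of acetonitrile.

How often such an estimate holds was counted on some computed cases of the class; for further cases it may hold less often.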